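`O=[C:7]=[CH:2]F.COC(=O)OC[CH:1]=[O:3]>>COC(=O)OC[C@@H:1]1[C@H:2](F)[C:7](=O)[O:3]1`

`CO[CH:2]=[C:7]=O.COC(=O)OC[CH:1]=[O:3]>>COC(=O)OC[C@@H:1]1[C@H:2](OC)[C:7](=O)[O:3]1`

Read from left to right, both reactions drawn here are of one class: each is a [2+2] cycloaddition of a ketene with a carbonyl compound to a beta-lactone.

The single change between the two structures lies on C2: the fluoro member carries a fluorine atom on that carbon, the methoxy member a methoxy group bound through its oxygen. Everything else is shared. In each ketene, C2 bears one hydrogen and is doubly bonded to C7, and C7 is doubly bonded to a terminal oxygen atom. The partner in both members is the same aldehyde, whose carbonyl carbon C1 is doubly bonded to O3 and bears a hydrogen and a methylene group; that methylene group is attached through oxygen to a methyl carbonate group. Two new bonds form: C2-C1 and C7-O3. C2-C7 drops to a single bond, and C1-O3 drops to a single bond. The varied group stands directly on a reacting atom, C2, one end of the new C2-C1 bond. Each product contains a four-membered ring with one oxygen atom in it. Its atoms run C1, C2, C7, O3 and back to C1; C7 keeps its terminal oxygen as a carbonyl group, C2 holds the fluorine atom or the methoxy group, and C1 holds the methylene group with the carbonate.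

No lower barrier is named where the two lie within 1.0 kcal/mol; a barrier means, for both members, the height above the separated molecules; every barrier below is an electronic energy in the gas phase; no structure is optimised anew for either level: the geometries are those of B3LYP-D3(BJ)/def2-SVP. The fluoro member's barrier stands at 9.7 kcal/mol and the methoxy member's at 6.7 kcal/mol at B3LYP-D3(BJ)/def2-SVP; the gap is 3.0 kcal/mol, and the lower barrier is the methoxy member's. The fluoro member comes to a barrier of 13.7 kcal/mol at ωB97M-V/def2-TZVP, the methoxy member to one of 13.4 kcal/mol: the two lie 0.3 kcal/mol apart, too close to call. The barriers move by +4.0 kcal/mol for the fluoro member and by +6.7 kcal/mol for the methoxy member between B3LYP-D3(BJ)/def2-SVP and ωB97M-V/def2-TZVP; the gap between the two, counted as the methoxy member's barrier less the fluoro member's, changes from -3.0 kcal/mol to -0.3 kcal/mol, by 2.7 kcal/mol. Among 461 counted pairs that 357 reactions of the class form, the median size of a barrier's move is 4.7 kcal/mol, that of a gap's move 0.7 kcal/mol; 1.5 kcal/mol or less holds for eight of ten gaps; among the 338 pairs with a called gap at B3LYP-D3(BJ)/def2-SVP the order is the same at ωB97M-V/def2-TZVP for 306, the other way round for 4 and too close to call for 28; the count holds this pair too. If a further pair of this class is in question, the gap at B3LYP-D3(BJ)/def2-SVP carries over to ωB97M-V/def2-TZVP as it is, within 1.5 kcal/mol in eight cases of ten; the barriers themselves move at least twice as far: 4.7 kcal/mol in the median against 0.7 kcal/mol; none of these numbers says how accurate either level is. This pair's gap moves by 2.7 kcal/mol, beyond the 1.5 kcal/mol that eight of ten keep; and the order that is called at B3LYP-D3(BJ)/def2-SVP cannot be called at ωB97M-V/def2-TZVP.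

How often such an estimate holds was counted on some computed cases of the class; for further cases it may hold less often.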